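`[Cl:1][C:6][Cl:3].COC(OC)[C:2]#[CH:4]`

Notes to self, carbene step. Start with who sits where. C6 carries Cl1 and Cl3 and nothing else, so it is a carbene carbon with two bonds drawn. C4 is the terminal carbon of the alkyne and carries one hydrogen. C2 is the inner carbon of the alkyne, and its neighbour outside the triple bond is a carbon bearing one hydrogen and two methoxy groups, a dimethyl acetal. So the two ends of the triple bond differ: one has the hydrogen, the other has the acetal carbon. The whole step as drawn: `[Cl:1][C:6][Cl:3].COC(OC)[C:2]#[CH:4]>>COC(OC)[C:2]1=[CH:4][C@:6]1([Cl:1])[Cl:3]`.

Now read across the arrow. What happens at C6? It ends up bonded to both alkyne carbons, so two new bonds meet at this one atom: C6-C4 forms and C6-C2 forms. C6 thus goes from two bonds to four. The bonds to the chlorines, Cl1-C6 and C6-Cl3, are drawn single on both sides of the arrow. C4-C2 drops to a double bond. Nothing leaves: every atom of the carbene and of the alkyne is still there in the product, so this is an addition. The hydrogen stays on C4, and the acetal carbon stays on C2 with both methoxy groups in place. The product is a cyclopropene, a three-membered ring with one double bond in it and two chlorines on its remaining ring carbon. One end of that ring double bond has the hydrogen, and the other end has the acetal carbon.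

Each number in a solvent rests on single points at the gas-phase geometries, in electronic energy at B3LYP-D3(BJ)/def2-SVP, and is set against the gas phase; the barrier is counted from the complex of the two partners; up to 0.5 kcal/mol counts as about the same. In the calculation the step has a barrier of 2.5 kcal/mol in the gas phase. In the conductor-like model acetonitrile raises the barrier by 0.6 kcal/mol and toluene raises it by 0.4 kcal/mol: the second counts as about the same as in the gas phase. In SMD acetonitrile raises the barrier by 0.1 kcal/mol and toluene lowers it by 0.3 kcal/mol: both count as about the same as in the gas phase. The two continuum models part most for toluene: SMD gives a barrier 0.7 kcal/mol lower than the conductor-like model. Charges are IAO charges. The labelled atoms are C6, Cl1, Cl3, C2 and C4 as drawn; at them C6-C4 and C6-C2 form, and C4-C2 drops to a double bond. The labelled atoms bear 0.21 e less charge, whatever its sign, at the transition state than at the reactant end of the path. Of every 100 steps computed alike whose labelled atoms bear over 0.10 e less charge, signs aside, at the transition state, acetonitrile in the conductor-like model lowers the barrier in 31, leaves it about the same in 38 and raises it in 31: this step is one of the 31 with the higher barrier; in SMD acetonitrile leaves this step's barrier about the same.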